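Which groups sit on the reacting atoms? The step is drawn as `CC[C@:2]1(c2c(F)c(F)c(F)c(F)c2F)[CH2:7][C:5](=O)[O:4]1>>CC[C:2](c1c(F)c(F)c(F)c(F)c1F)=[CH2:7].O=[C:5]=[O:4]`. C2 is bonded to O4 and C7, and it carries an ethyl group and a pentafluorophenyl ring. C7 is a methylene joined to C5, the carbonyl carbon, and O4 links C5 back to C2. The ring of the reactant has four members.

As drawn, from left to right, this step is a loss of carbon dioxide from a beta-lactone ([2+2] cycloreversion to an alkene).

Which bonds have to change? C7-C5 and C2-O4 break, C7-C2 rises to a double bond, and O4-C5 gains double-bond character.

How high should the barrier be? The forecaster reasoned that the carbon-oxygen bond at C2 would break ahead of the carbon-carbon bond, and that C2 would carry some cationic character. The forecaster expected the ethyl group to support that charge, and it thought the fluorinated ring would work against it. The forecaster reasoned that the ring would pull the transition state toward a more even geometry, and that this would keep the step from being unusually easy. And the far end of the step? The forecaster reasoned that opening the ring and forming carbon dioxide would outweigh the bonds given up. It expected the step to run downhill in electronic energy.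

A number means nothing until its convention is known. Unless something else is named, an energy here is an electronic energy at ωB97M-V/def2-TZVP on geometries from B3LYP-D3(BJ)/def2-SVP in the gas phase, and a barrier is counted from the reactant at its lowest located minimum. On that footing the calculation gives a barrier in electronic energy above the reactant at its lowest located minimum at ωB97M-V/def2-TZVP//B3LYP-D3(BJ)/def2-SVP in the gas phase that comes to 42.0 kcal/mol. The blind forecast of 43.0 kcal/mol for the barrier in electronic energy above the reactant at its lowest located minimum at ωB97M-V/def2-TZVP//B3LYP-D3(BJ)/def2-SVP in the gas phase came out 1.0 kcal/mol too high, which counts as a hit.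

Is a bare electronic energy enough, though? Zero-point energy is the vibrational energy that a molecule keeps even at absolute zero. With that term included, the saddle point stands at a barrier in electronic energy with zero-point energy above the reactant at its lowest located minimum at ωB97M-V/def2-TZVP//B3LYP-D3(BJ)/def2-SVP in the gas phase that comes to 39.9 kcal/mol. Enthalpy comes next, with a barrier in enthalpy above the reactant at its lowest located minimum at ωB97M-V/def2-TZVP//B3LYP-D3(BJ)/def2-SVP in the gas phase that comes to 40.1 kcal/mol. Free energy brings a barrier in free energy (harmonic, 1 atm) above the reactant at its lowest located minimum at ωB97M-V/def2-TZVP//B3LYP-D3(BJ)/def2-SVP in the gas phase that comes to 39.7 kcal/mol.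

What of the low modes, which a sceptic would check next? Their treatment yields a barrier in free energy (low modes after Grimme, 1 atm) above the reactant at its lowest located minimum at ωB97M-V/def2-TZVP//B3LYP-D3(BJ)/def2-SVP in the gas phase that comes to 39.8 kcal/mol. And the standard state? The two remaining values are a barrier in free energy (harmonic, 1 M) above the reactant at its lowest located minimum at ωB97M-V/def2-TZVP//B3LYP-D3(BJ)/def2-SVP in the gas phase that comes to 39.7 kcal/mol and a barrier in free energy (low modes after Grimme, 1 M) above the reactant at its lowest located minimum at ωB97M-V/def2-TZVP//B3LYP-D3(BJ)/def2-SVP in the gas phase that comes to 39.8 kcal/mol.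

One question about the count remains: from where does it start? The path has a starting point of its own at its reactant end. A second count from there yields a barrier in electronic energy above the minimum at the reactant end of the path at ωB97M-V/def2-TZVP//B3LYP-D3(BJ)/def2-SVP in the gas phase that comes to 37.9 kcal/mol.

Where does the step lead?

The path shows a reaction energy of -18.8 kcal/mol in electronic energy between the minima at the two ends of the path at B3LYP-D3(BJ)/def2-SVP in the gas phase.

Its ends also show a reaction energy of -16.4 kcal/mol in electronic energy between the minima at the two ends of the path at ωB97M-V/def2-TZVP//B3LYP-D3(BJ)/def2-SVP in the gas phase.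

The two sides show a reaction energy of -9.0 kcal/mol in electronic energy between the separate, relaxed molecules of the two sides at ωB97M-V/def2-TZVP//B3LYP-D3(BJ)/def2-SVP in the gas phase.

The blind forecast of -13.0 kcal/mol for the reaction energy in electronic energy between the separate, relaxed molecules of the two sides at ωB97M-V/def2-TZVP//B3LYP-D3(BJ)/def2-SVP in the gas phase came out 4.0 kcal/mol too low.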